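A: Set `[CH2:9]=[CH:3][CH2:7][S:4][C:8](=[CH2:1])C(C)(C)C` beside `[CH2:9]=[CH:3][CH2:7][S:4][C:8](=[CH2:1])C(F)(F)F`. In each, S4 joins an allyl chain of C7, C3 and C9 to a vinyl unit of C8 and C1. One group differs, and it stands on C8: tert-butyl in one member, trifluoromethyl in the other.

B: On a reacting atom, then?

A: Yes. C1-C9 forms, S4-C7 breaks, C8-S4 and C3-C7 rise to double bonds, and C1-C8 and C3-C9 drop to single bonds. C8 belongs to the chair ring of six reacting atoms at the transition state, and the varied group stands outside that ring.

B: What would one expect from the structures alone?

A: The forecaster reasoned that the break of S4-C7 would leave partial negative charge on the fragment of S4, C8 and C1. It reasoned that a group pulling electron density would stabilise that charge and bring the barrier down. It argued that the trifluoromethyl group would do this by inductive withdrawal. The tert-butyl group was thought to be a weak donor offering no such help. The forecaster expected the trifluoromethyl member to have the lower barrier. It guessed a size for the gap as well. The level is ωB97M-V/def2-TZVP//B3LYP-D3(BJ)/def2-SVP in the gas phase and the energies are given in electronic energy, unless something else is named; a barrier is counted from the reactant at its lowest located minimum. On the direction: the blind forecast that the trifluoromethyl member would have the lower barrier holds: the barrier in electronic energy above the reactant at its lowest located minimum at ωB97M-V/def2-TZVP//B3LYP-D3(BJ)/def2-SVP in the gas phase for the trifluoromethyl member, 23.3 kcal/mol, is lower than that for the tert-butyl member, 25.9 kcal/mol. The blind forecast of 3.0 kcal/mol for the gap by which the trifluoromethyl member would lie below the other, both barriers taken in electronic energy above the reactant at its lowest located minimum at ωB97M-V/def2-TZVP//B3LYP-D3(BJ)/def2-SVP in the gas phase, came out 0.4 kcal/mol too large, which counts as a hit.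

B: State the effect once, from one member to the other.

A: The barrier in electronic energy above the reactant at its lowest located minimum at ωB97M-V/def2-TZVP//B3LYP-D3(BJ)/def2-SVP in the gas phase of the trifluoromethyl member lies 2.6 kcal/mol below that of the tert-butyl member.

B: Now the transition states. Take S4-C7, the bond at the sulfur on C8, and then the new bond C1-C9. How far has each come in the two members?

A: The bond orders are of Wiberg's kind, in the IAO basis, at B3LYP-D3(BJ)/def2-SVP. In the calculation, the two members are about the same in the mean share of their change in bond order that the two forming and breaking bonds have made, the share of its change in bond order that C1-C9 has made and the share of its change in bond order that S4-C7 has made, all at the transition state.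

B: And within the trifluoromethyl member, how do those two bonds stand against each other?

A: At the transition state of the trifluoromethyl member, S4-C7 and C1-C9 are about equally far along.

B: How evenly do the bonds change in each member?

A: The optimised structures give this comparison: the synchronicity at the transition state of the tert-butyl member, 0.89, is smaller than that at the transition state of the trifluoromethyl member, 0.95.

B: Where do the saddle points sit along the path?

A: The transition state is central in both members.

B: And where does the step end, with the thiocarbonyl at C8 and a new terminal alkene?

A: As computed, the reaction energy in electronic energy between the separate, relaxed molecules of the two sides at ωB97M-V/def2-TZVP//B3LYP-D3(BJ)/def2-SVP in the gas phase for the tert-butyl member, -4.3 kcal/mol, is lower than that for the trifluoromethyl member, 0.1 kcal/mol.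

B: What about the energies at the level used for the geometries?

A: The calculation finds that the barrier in electronic energy above the reactant at its lowest located minimum at B3LYP-D3(BJ)/def2-SVP in the gas phase for the trifluoromethyl member, 17.0 kcal/mol, is lower than that for the tert-butyl member, 18.9 kcal/mol.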